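The reaction drawn as `[N-:1]=[N+:4]=[O:2].CCC(=O)/[CH:8]=[CH:5]/C>>CCC(=O)[C@@H:8]1[O:2][N:4]=[N:1][C@H:5]1C` has a carbonyl group on C8 and a methyl group on C5, and each of these two alkene carbons also carries one hydrogen. As drawn, from left to right, this step is a 1,3-dipolar cycloaddition of nitrous oxide to an alkene. Nitrous oxide, `[N-:1]=[N+:4]=[O:2]`, is an unbranched chain of three atoms: N4 stands in the middle, between N1 and O2, with the formal positive charge on N4 and the formal negative charge on N1. The alkene partner `C/[CH:5]=[CH:8]/C(=O)CC` is a ketone whose carbonyl carbon joins C8 on one side and an ethyl group on the other, and its double bond C8-C5 is drawn trans. Two bonds form: O2-C8 at the oxygen end of the chain and N1-C5 at its nitrogen end. In the same step, C8-C5 drops to a single bond, and O2-N4 drops to a single bond. The product `CCC(=O)[C@@H:8]1[O:2][N:4]=[N:1][C@H:5]1C` is a neutral five-membered ring of C8, O2, N4, N1 and C5, with stereocentres at C8 and C5. At the saddle point, the carbonyl group on C8 is s-cis, with its oxygen on the same side of its bond to C8 as the double bond C8-C5. A barrier is counted from the separated molecules; all barriers rest on electronic energies from B3LYP-D3(BJ)/def2-SVP; every structure stays as optimised in the gas phase; a solvent model changes the energy alone. For this step a barrier of 24.8 kcal/mol in a conductor-like polarizable continuum model of acetonitrile stands beside one of 23.3 kcal/mol in the SMD (solvation model based on density) continuum model of acetonitrile, and the shift is -1.5 kcal/mol. Among the steps counted for the class, 284 in all, the median of the shifts is -1.5 kcal/mol, and -1.9 kcal/mol to -1.2 kcal/mol is the span of eight in ten; this step belongs to those counted and lies within that span. With a further step of the class in view, the barrier in the conductor-like model of acetonitrile less 1.5 kcal/mol serves as the estimate of the one in the SMD model of acetonitrile; that estimate has a margin of 0.4 kcal/mol, the span's greatest distance from the median; no error of a continuum model is in that margin, only the spread of the shift. Put to this step, the rule gives 24.8 kcal/mol less 1.5 kcal/mol, or 23.3 kcal/mol: to the tenth the barrier computed in the SMD model of acetonitrile; had nothing been taken off, 1.5 kcal/mol would lie between the two.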